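`[CH:6]#[N+:5][S-:1].CS[CH:9]=[CH2:7]>>CS[C@H:9]1[CH:6]=[N:5][S:1][CH2:7]1`

`Fc1ccc([C:6]#[N+:5][S-:1])cc1.CS[CH:9]=[CH2:7]>>CS[C@H:9]1[C:6](c2ccc(F)cc2)=[N:5][S:1][CH2:7]1`

One class holds both reactions shown: taken from left to right as drawn, either one is a 1,3-dipolar cycloaddition of a nitrile sulfide to an alkene.

Single change between the two structures: the group on C6, a hydrogen atom in the hydrogen member, a 4-fluorophenyl ring in the 4-fluorophenyl member. The left-hand side of each reaction holds two molecules. One is the nitrile sulfide, a chain of C6, N5 and S1 with a formal plus charge on N5 and a formal minus charge on S1. The other is the alkene, with C9 and C7 as its two doubly bonded carbons and a methylsulfanyl group on C9. The right-hand side of each reaction holds one molecule, a five-membered ring. Going round it, the ring atoms are C9, C6, N5, S1 and C7. Two bonds are new on the right: C6-C9 and S1-C7. C6-N5 is drawn triple on the left and double on the right, and C9-C7 drops to a single bond. The formal charges on N5 and S1 are gone. The changed group sits directly on C6, an atom whose bonds change, on both sides: at the carbon end of the chain on the left, on the ring carbon between N5 and C9 on the right. In the 4-fluorophenyl member the fluorine stands further off, on the ring carbon opposite the one bonded to C6.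

Structures are not part of the comparison: reactants and products are those optimised at B3LYP-D3(BJ)/def2-SVP for both levels; only the level changes; the reaction energies stay electronic and in the gas phase; lower means further towards the negative; at 1.0 kcal/mol or less apart, two reaction energies are too close to call; for both members the reaction energy is taken between the separate, relaxed molecules of the two sides, right-hand side less left-hand side.

For the reaction energy at B3LYP/def2-SVP the calculation returns -38.5 kcal/mol for the hydrogen member and -33.5 kcal/mol for the 4-fluorophenyl member; the difference comes to 5.0 kcal/mol, and the lower value belongs to the hydrogen member.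

The reaction energies at B3LYP-D3(BJ)/def2-SVP are -46.0 kcal/mol (the hydrogen member) and -44.6 kcal/mol (the 4-fluorophenyl member), so that the hydrogen member lies 1.4 kcal/mol lower.

The difference, the 4-fluorophenyl member's reaction energy less the hydrogen member's, is what a formal exchange would cost or give: the 4-fluorophenyl member's reaction forwards together with the hydrogen member's backwards.

On going from B3LYP/def2-SVP to B3LYP-D3(BJ)/def2-SVP the reaction energy of the hydrogen member shifts by -7.5 kcal/mol, the one of the 4-fluorophenyl member by -11.1 kcal/mol; the difference was +5.0 kcal/mol and becomes +1.4 kcal/mol: a change of 3.6 kcal/mol.

For this class the count runs over 1,131 pairs, which draw on 621 reactions: a reaction energy shifts by 10.1 kcal/mol in the median, a difference by 0.9 kcal/mol (sizes only); eight in ten differences change by 1.9 kcal/mol at most; a lower member can be named at B3LYP/def2-SVP in 879 pairs: at B3LYP-D3(BJ)/def2-SVP the same member is lower in 792, the other in 6, and the call is too close in 81; that count includes this pair.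

Looking ahead to the next pair of this class, estimate the difference at B3LYP-D3(BJ)/def2-SVP by the one at B3LYP/def2-SVP; eight times out of ten the two lie within 1.9 kcal/mol; the lower member stays the lower in 792 of 879 pairs that can be ranked; the 0.9 kcal/mol of a difference compares with 10.1 kcal/mol for a reaction energy on its own: at least double; the counts compare one setting with the other and give no verdict on either level.

This pair's own difference changes by 3.6 kcal/mol between the two settings, outside the rule's 1.9 kcal/mol; at B3LYP/def2-SVP as at B3LYP-D3(BJ)/def2-SVP, the lower reaction energy belongs to the hydrogen member.

How often such an estimate holds was counted on some computed cases of the class; for further cases it may hold less often.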